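In `N#C[C:9]#[N+:7][O-:6]` a cyano group sits on C9, the carbon of the nitrile oxide unit. C9 is triply bonded to N7, which carries a formal positive charge, and N7 is singly bonded to O6, which carries a formal negative charge. In `C[C:3](C)=[CH:8]C#N` a carbon-carbon double bond joins C3 to C8. C3 bears two methyl groups and no hydrogen; C8 bears one hydrogen and a cyano group. Each partner therefore has a cyano group on a reacting carbon, and the two ends of the alkene carry different groups. Neither reactant as drawn holds a ring.

The reaction as drawn is `N#C[C:9]#[N+:7][O-:6].C[C:3](C)=[CH:8]C#N>>C[C:3]1(C)[C:9](C#N)=[N:7][O:6][C@H:8]1C#N`. The drawn product pairs the ends in one particular way: the dimethyl carbon C3 is joined to C9, and the cyano-bearing carbon C8 is joined to O6. C9-C3 forms between two carbon atoms, and O6-C8 forms between oxygen and carbon. C9-N7 drops to a double bond, and C3-C8 drops to a single bond. The product holds a five-membered ring of C3, C9, N7, O6 and C8 and has no formal charges. In that ring C3 keeps both methyl groups, C9 keeps its cyano group, and C8 keeps its hydrogen and its cyano group and is a stereocentre as drawn. Both new bonds belong to the same step, and at the saddle point C9, N7, O6, C8 and C3 form a ring of five atoms. The question that remains for this step is the height of its barrier.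

Energies are electronic, at B3LYP-D3(BJ)/def2-SVP; the barrier is counted from the complex of the two partners; each number in a solvent rests on single points at the gas-phase geometries and is set against the gas phase; 0.5 kcal/mol or less counts as about the same. The calculation gives a barrier of 19.5 kcal/mol in the gas phase. For acetonitrile, the conductor-like model lowers the barrier by 0.6 kcal/mol; SMD lowers it by 0.2 kcal/mol: the second counts as about the same as in the gas phase. For toluene, the conductor-like model lowers the barrier by 0.3 kcal/mol; SMD raises it by 0.9 kcal/mol: the first counts as about the same as in the gas phase. In the conductor-like model the barrier comes out about the same in acetonitrile and in toluene: 0.3 kcal/mol apart. The charges are IAO charges. The labelled atoms are C9, N7 and O6 of the nitrile oxide unit and C3 and C8 of the alkene, and at them C9-C3 and O6-C8 form, C9-N7 drops to a double bond and C3-C8 drops to a single bond. The labelled atoms bear 0.28 e less charge, whatever its sign, at the transition state than at the reactant end of the path. Take the 7,221 steps computed alike whose labelled atoms bear over 0.10 e less charge, signs aside, at the transition state: in every 100 of them acetonitrile in the conductor-like model lowers the barrier in 31, leaves it about the same in 37 and raises it in 32; this step is among the 31 with the lower barrier; in SMD acetonitrile leaves this step's barrier about the same.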